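Two alkyl groups and one primary amide group sit on the reacting carbons of the reaction as drawn, `CC[C:7](C)=[N+:1]=[N-:9].NC(=O)[CH:2]=[CH2:3]>>CC[C@@:7]1(C)[N:1]=[N:9][C@@H:2](C(N)=O)[CH2:3]1`. The step drawn here, read from left to right, is a 1,3-dipolar cycloaddition of a diazo compound to an alkene.

The diazo compound `CC[C:7](C)=[N+:1]=[N-:9]` contributes a chain of three atoms: C7, N1 and N9. C7 is the diazo carbon. It carries a methyl group and an ethyl group, bears no hydrogen, and is joined to N1 by a double bond. N1 bears the formal positive charge and is double-bonded to the terminal atom N9, which bears the formal negative charge and has no substituent. The alkene `[CH2:3]=[CH:2]C(N)=O` is acrylamide, and a double bond joins its two reacting atoms. C2 carries one hydrogen and the carbonyl carbon of the amide group, whose oxygen and amino group stay outside the bonds that change. C3 is the methylene end, with two hydrogens, and the amide group stands one atom away from it.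

Two bonds form, each joining an end of the diazo chain to an end of the alkene. C7-C3 forms between the carbon bearing the two alkyl groups and the methylene end, and N9-C2 forms between the terminal nitrogen and the carbon bearing the amide group. C7-N1 drops to a single bond, and C3-C2 drops to a single bond. N1-N9 is drawn as a double bond on both sides of the arrow. The product `CC[C@]1(C)C[C@H](C(N)=O)N=N1` is a neutral five-membered ring of three carbons and two nitrogens, with the methyl and ethyl groups on one ring carbon and the amide group on another, and both of these carbons are drawn as stereocentres.

Gas phase, electronic energies, barriers from the complex of the two partners; the geometries come from B3LYP-D3(BJ)/def2-SVP. A complex of the two molecules lies 8.6 kcal/mol below them at B3LYP-D3(BJ)/def2-SVP, and the saddle point 0.4 kcal/mol below them: counted from the separated molecules the barrier would be negative, so the barriers here count from the complex. The depth of the complex is no sharp number here: in a double-zeta basis close partners borrow each other's basis functions, and that lowers both the complex and the transition state by a few kcal/mol against the separated molecules. Between B3LYP-D3(BJ)/def2-SVP and B3LYP-D3(BJ)/def2-TZVP this step's barrier moves by +0.6 kcal/mol: from 8.2 kcal/mol to 8.8 kcal/mol. Over 674 steps of the class, computed alike, that change has a median of +1.0 kcal/mol; its middle eight tenths run from +0.4 kcal/mol to +1.7 kcal/mol: this step lies inside that span. For a next step of this class computed alike: add the class's median to the barrier at B3LYP-D3(BJ)/def2-SVP and allow for 0.7 kcal/mol: in eight of ten or more of these steps the sum lay that near the barrier at B3LYP-D3(BJ)/def2-TZVP. For this step the sum is 9.2 kcal/mol and the barrier at B3LYP-D3(BJ)/def2-TZVP 8.8 kcal/mol: 0.4 kcal/mol apart, within the allowance; without the median added the miss is 0.6 kcal/mol; this step is itself among the 674 steps counted.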